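`C[C:2]1=[CH:5][C@@H:6]2[CH2:9][CH2:10][C@H:4]1[C:8](C)=[C:1]2C#N>>C[c:2]1[cH:4][c:8](C)[c:1](C#N)[cH:6][cH:5]1.[CH2:10]=[CH2:9]`

`C[C:8]1=[C:1](C#N)[C@H:6]2[CH2:9][CH2:10][C@@H:4]1[C:2](C#N)=[CH:5]2>>C[c:8]1[cH:4][c:2](C#N)[cH:5][cH:6][c:1]1C#N.[CH2:10]=[CH2:9]`

Taken from left to right as drawn, each of the two reactions is a retro-Diels-Alder loss of an alkene from a bicyclooctadiene to an arene.

In both the methyl member and the cyano member, the same labelled atoms carry the same change of bonds. The left-hand side is one bicyclic molecule whose bridgeheads C4 and C6 are linked by three bridges: the saturated C9-C10, and C5-C2 and C8-C1, each drawn double. The right-hand side is two molecules: a benzene ring made of C1, C2, C4, C8, C5 and C6, and ethene made of C9 and C10. The bonds C6-C9 and C4-C10 are gone. C10-C9 rises to a double bond. In the benzene ring, C6-C5, C6-C1, C2-C4 and C4-C8 gain double-bond character, and C5-C2 and C8-C1, drawn double on the left-hand side, are ring bonds of the arene. The one group that is changed stands on C2: a methyl group in the methyl member, a cyano group in the cyano member. On the left-hand side, C2 is an alkene carbon next to the bridgehead C4, where C4-C10 breaks. On the right-hand side, the group stands on a ring carbon, and C2 is itself an end of C5-C2 and C2-C4.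

The reaction energies compared come from the single level B3LYP-D3(BJ)/def2-SVP, for the gas phase; reaction energies are ranked with their signs, the more negative being the lower, and not ranked at 1.0 kcal/mol or less apart; one definition serves both members: right-hand side less left-hand side, taken between the separate, relaxed molecules of the two sides; the same structures, optimised at B3LYP-D3(BJ)/def2-SVP, are used for both kinds of energy, and the harmonic frequencies come from that level; the conditions behind a free energy are an ideal gas at 1 atm for each molecule, and 298.15 K; two product molecules have more free motion than the one reactant had, and only the free energy counts that gain of entropy.

The methyl member's reaction energy in electronic energy amounts to 3.3 kcal/mol, the cyano member's to 5.2 kcal/mol; the methyl member's reaction energy is the lower of the two, by 1.9 kcal/mol.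

The methyl member has a reaction energy of -15.1 kcal/mol in free energy, the cyano member one of -11.8 kcal/mol: the methyl member is lower in reaction energy by 3.3 kcal/mol.

The difference, the cyano member's reaction energy less the methyl member's, is what a formal exchange would cost or give: the cyano member's reaction forwards together with the methyl member's backwards.

Between electronic energy and free energy the shifts in reaction energy are -18.4 kcal/mol for the methyl member, -17.0 kcal/mol for the cyano member; the difference reads +1.9 kcal/mol in electronic energy and +3.3 kcal/mol in free energy and so changes by 1.4 kcal/mol.

From 79 reactions of this class 74 pairs were formed and counted: by size, reaction energies shift by 16.3 kcal/mol in the median and differences change by 0.2 kcal/mol; eight in ten differences change by no more than 0.7 kcal/mol; of 34 pairs with a lower member in electronic energy, that member is still the lower in free energy in 32, the other one in none, and the call is too close in 2; this pair is one of the pairs counted for the class.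

Looking ahead to the next pair of this class, estimate the difference in free energy by the one in electronic energy; eight times out of ten the two lie within 0.7 kcal/mol; of the 34 ranked pairs the ranking survives in 32; a difference changes by 0.2 kcal/mol in the median, a reaction energy on its own shifts by 16.3 kcal/mol: at least twice as much; agreement between the two settings is counted; the accuracy of the harmonic treatment is a separate matter.

Carried over unchanged, this pair's difference would be off by 1.4 kcal/mol, outside the 0.7 kcal/mol allowed; the ranking is the same both times: the methyl member lies lower in electronic energy and in free energy.

How often such an estimate holds was counted on some computed cases of the class; for further cases it may hold less often.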